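Bonds to make and break in `COc1ccc(/[N:8]=[C:2](\C)[O:1][C:7](C)=O)cc1>>COc1ccc([N:8]([C:2](C)=[O:1])[C:7](C)=O)cc1`: N8-C7 has to be made, O1-C7 has to be broken. As drawn, from left to right, this step is a Mumm rearrangement.

Reactant, for later me: an open-chain isoimide, and every change sits in the chain N8, C2, O1, C7. N8 bears the aryl group, a benzene ring with a methoxy group para to N8, and is joined to C2 by a double bond. N8 carries no hydrogen. C2 bears a methyl group, and its remaining single bond goes to O1. O1 is the bridging oxygen, singly bonded to both C2 and C7. C7 is the carbon of an acetyl group: it carries a methyl group and a carbonyl oxygen with no label, and both stay on it through the step. The double bond is drawn with the aryl group and the methyl group of C2 on the same side, which leaves O1 opposite the aryl group.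

One molecule goes in and one comes out, an isomer of it. Four bonds change. N8-C7 forms, so the acetyl group ends up on nitrogen. O1-C7 breaks, so O1 keeps only C2. C2-O1 rises to a double bond. C2-N8 drops to a single bond. The aryl ring and the methoxy group stay off the list of changing bonds.

The product is an imide, with two acetyl groups on N8 beside the aryl group; C2 is now a carbonyl carbon with O1 as its oxygen.

Both barriers are electronic energies in the gas phase, counted from the reactant at its lowest located minimum, on geometries from B3LYP-D3(BJ)/def2-SVP. This step's barrier reads 17.3 kcal/mol at B3LYP-D3(BJ)/def2-SVP and 19.7 kcal/mol at ωB97M-V/def2-TZVP, a move by +2.4 kcal/mol. Its class, 39 steps computed alike, has a median of +1.9 kcal/mol for that change, with eight of ten from +0.8 kcal/mol to +2.7 kcal/mol: this step lies inside that span. The barrier at B3LYP-D3(BJ)/def2-SVP with the class's median added came within 1.1 kcal/mol of the barrier at ωB97M-V/def2-TZVP in eight of ten or more of these steps: allow for as much on a next step of the class. For this step too the sum came within the allowance: 19.2 kcal/mol, 0.5 kcal/mol from its barrier at ωB97M-V/def2-TZVP.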